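`C[N+:4]([C-:5](c1ccccc1F)[CH:3]=[CH2:2])=[CH2:7]>>C[N:4]1[C:5](c2ccccc2F)=[CH:3][CH2:2][CH2:7]1`

`COC(OC)[C-:5]([CH:3]=[CH2:2])[N+:4](C)=[CH2:7]>>COC(OC)[C:5]1=[CH:3][CH2:2][CH2:7][N:4]1C`

The pair shown is made of two reactions of a single class: from left to right as drawn, a 1,5-electrocyclisation of a C-vinyl azomethine ylide each time.

Single change between the two structures: the group on C5. The 2-fluorophenyl member carries a phenyl ring there, attached through a ring carbon, with fluorine on the ring carbon next to that one. The dimethoxymethyl member carries one carbon bearing a hydrogen and two methoxy groups.

Left-hand side, both members: an open chain. N4 has a formal plus charge and a methyl group, and is double-bonded to the methylene end C7. C5 has a formal minus charge and is bonded to N4 and C3. C3 is double-bonded to the methylene end C2.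

Right-hand side, both members: a five-membered ring containing one nitrogen, with no formal charges.

Bond changes, the same for both: C7-C2 forms and closes the ring. N4-C7 drops to a single bond. C3-C2 drops to a single bond. C5-C3 rises to a double bond. Nothing breaks outright.

Where the group sits: directly on C5 on both sides, and C5 is an atom whose bond to C3 changes. On the left, C5 is the carbon with the minus charge; on the right, it is a ring carbon between N4 and C3. One atom separates C5 from each end of the new bond: N4 on the way to C7, C3 on the way to C2.

Neither the kind of energy nor the medium changes: each number is an electronic reaction energy in the gas phase; structures are not part of the comparison: reactants and products are those optimised at B3LYP-D3(BJ)/def2-SVP for both levels; a reaction energy is, for both members, the difference between the reactant and the product, each at its lowest located minimum, left-hand side subtracted from right-hand side; which member has the lower, that is the more negative, reaction energy is said only for differences above 1.0 kcal/mol.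

At B3LYP/def2-SVP the 2-fluorophenyl member shows a reaction energy of -37.4 kcal/mol, the dimethoxymethyl member one of -38.5 kcal/mol; the difference comes to 1.1 kcal/mol, and the lower value belongs to the dimethoxymethyl member.

For the reaction energy at B3LYP-D3(BJ)/def2-SVP the calculation returns -36.6 kcal/mol for the 2-fluorophenyl member and -38.7 kcal/mol for the dimethoxymethyl member: the dimethoxymethyl member is lower in reaction energy by 2.1 kcal/mol.

Run the dimethoxymethyl member's reaction forwards and the 2-fluorophenyl member's backwards, on paper: the energy of that exchange is the dimethoxymethyl member's reaction energy less the 2-fluorophenyl member's.

Between B3LYP/def2-SVP and B3LYP-D3(BJ)/def2-SVP the shifts in reaction energy are +0.8 kcal/mol for the 2-fluorophenyl member, -0.2 kcal/mol for the dimethoxymethyl member; the difference was -1.1 kcal/mol and becomes -2.1 kcal/mol: a change of 1.0 kcal/mol.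

For this class the count runs over 122 pairs, which draw on 78 reactions: this change of level shifts a reaction energy by 0.6 kcal/mol and the difference within a pair by 0.2 kcal/mol, median sizes; in eight pairs out of ten the difference changes by at most 0.7 kcal/mol; a lower member can be named at B3LYP/def2-SVP in 107 pairs: at B3LYP-D3(BJ)/def2-SVP the same member is lower in 105, the other in none, and the call is too close in 2; this pair was itself counted.

For a pair of the class that was not counted, take the difference at B3LYP-D3(BJ)/def2-SVP to be its value at B3LYP/def2-SVP: within 0.7 kcal/mol of that value eight times out of ten; in 105 of the 107 ranked pairs the lower member stays the same; one reaction energy alone shifts by 0.6 kcal/mol in the median, at least double the 0.2 kcal/mol of a difference; what is measured is the change of level, not the error of either level.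

In this pair the difference changes by 1.0 kcal/mol, outside the rule's 0.7 kcal/mol; the ranking is the same both times: the dimethoxymethyl member lies lower at B3LYP/def2-SVP and at B3LYP-D3(BJ)/def2-SVP.

How often such an estimate holds was counted on some computed cases of the class; for further cases it may hold less often.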